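We start with what the drawing shows: `[H]/[O+]=C(/[C-:5]=[NH2+])[N:7]([CH2-])[CH:3](C)C>>C=[N:7]/C(O)=[C:5](/N)[CH:3](C)C`. On the left, N7 carries three things: a methylene end with a formal negative charge, the isopropyl group through its carbon C3, and the carbon that bears the oxygen. That oxygen has one hydrogen and a formal positive charge. The same carbon is also bonded to C5, which has a formal negative charge of its own and is double-bonded to a nitrogen with two hydrogens and a formal positive charge. On the right, the methylene carbon is double-bonded to N7, the oxygen is a hydroxyl group, and C5 is double-bonded to the oxygen-bearing carbon and bears an amino group and the isopropyl group. So C3-N7 breaks and C3-C5 forms in the same step, and the isopropyl group passes from N7 to C5.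

How high is the barrier for that step? What is its reaction energy? And how far do these numbers differ from one level of theory to another?

The saddle point and the minima on both sides are optimised at B3LYP-D3(BJ)/def2-SVP, and each other level we take up is a single point on those geometries. Barriers are counted from the minimum at the reactant end of the path; unless something else is named they are given in electronic energy, in the gas phase, at B3LYP-D3(BJ)/def2-SVP. The calculation gives the step a barrier of 41.5 kcal/mol in electronic energy above the minimum at the reactant end of the path at B3LYP-D3(BJ)/def2-SVP in the gas phase. Between its two ends the step has a -50.3 kcal/mol reaction energy in electronic energy between the minima at the two ends of the path at B3LYP-D3(BJ)/def2-SVP in the gas phase.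

Now we turn to the single points, one at a time. What becomes of the two numbers? This single point gives a barrier of 41.9 kcal/mol in electronic energy above the minimum at the reactant end of the path at B3LYP/def2-SVP//B3LYP-D3(BJ)/def2-SVP in the gas phase. Beside it stands a -50.1 kcal/mol reaction energy in electronic energy between the minima at the two ends of the path at B3LYP/def2-SVP//B3LYP-D3(BJ)/def2-SVP in the gas phase. At B3LYP-D3(BJ)/def2-SVP, in electronic energy, the D3(BJ) dispersion term moves the barrier, counted from the minimum at the reactant end of the path, by 0.4 kcal/mol, which counts as about the same.

Next on the board we write M06-2X/def2-TZVP, with another functional and another basis set. How high is the saddle point there? The calculation has a barrier of 49.0 kcal/mol in electronic energy above the minimum at the reactant end of the path at M06-2X/def2-TZVP//B3LYP-D3(BJ)/def2-SVP in the gas phase. In electronic energy in the gas phase, the change from B3LYP-D3(BJ)/def2-SVP to M06-2X/def2-TZVP//B3LYP-D3(BJ)/def2-SVP raises the barrier, counted from the minimum at the reactant end of the path, by 7.5 kcal/mol. For the two ends of the path we have a -50.9 kcal/mol reaction energy in electronic energy between the minima at the two ends of the path at M06-2X/def2-TZVP//B3LYP-D3(BJ)/def2-SVP in the gas phase.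

We finish with ωB97M-V/def2-TZVP, and we ask the same two questions of it. The step now comes out with a barrier of 47.5 kcal/mol in electronic energy above the minimum at the reactant end of the path at ωB97M-V/def2-TZVP//B3LYP-D3(BJ)/def2-SVP in the gas phase. In electronic energy in the gas phase, the change from B3LYP-D3(BJ)/def2-SVP to ωB97M-V/def2-TZVP//B3LYP-D3(BJ)/def2-SVP raises the barrier, counted from the minimum at the reactant end of the path, by 6.0 kcal/mol. The two ends of the path stand apart by a -51.4 kcal/mol reaction energy in electronic energy between the minima at the two ends of the path at ωB97M-V/def2-TZVP//B3LYP-D3(BJ)/def2-SVP in the gas phase.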